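`O=[C:6]=[CH:2]Br.COC(=O)OC[CH:4]=[O:5]`

Start with what sits on the atoms that react. In the ketene, C2 carries one bromine and one hydrogen and is joined by a double bond to C6, the central carbon, which holds the ketene's own oxygen by a second double bond. In the aldehyde, C4 carries one hydrogen and a double bond to O5, and its remaining neighbour is a methylene group bearing the methyl carbonate group. As drawn, the reaction is `O=[C:6]=[CH:2]Br.COC(=O)OC[CH:4]=[O:5]>>COC(=O)OC[C@@H:4]1[C@H:2](Br)[C:6](=O)[O:5]1`. As drawn, from left to right, this step is a [2+2] cycloaddition of a ketene with a carbonyl compound to a beta-lactone.

Two bonds form between the two molecules. C2-C4 forms, a new carbon-carbon bond from the bromine-bearing carbon of the ketene to the aldehyde carbon. C6-O5 forms, a new carbon-oxygen bond from the central carbon of the ketene to the aldehyde oxygen. C2-C6 drops to a single bond. C4-O5 drops to a single bond. No atom leaves, and the product holds every atom of both starting molecules. The double bond from C6 to the ketene's own oxygen stands on both sides of the drawing, and no bond of the methyl carbonate group changes.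

What is new in the product is a four-membered ring of three carbons and one oxygen, the beta-lactone. In that ring, C2 now bears the bromine and a hydrogen, C4 bears the side chain with its carbonate and a hydrogen, and C6 is the lactone carbonyl carbon. The drawing gives C2 and C4 each a defined configuration.

Both barriers count from the separated molecules, at B3LYP-D3(BJ)/def2-SVP in the gas phase, with geometries and harmonic frequencies of that level; in this class two molecules meet at the saddle point. Added here is the change in zero-point energy, the energy that a molecule's vibrations keep even at absolute zero. The barrier goes from 14.8 kcal/mol in electronic energy to 16.4 kcal/mol with zero-point energy: by +1.6 kcal/mol. Over 380 counted reactions of the class: a median of +1.6 kcal/mol, +1.2 kcal/mol to +1.9 kcal/mol for four in five. Among these reactions a correction of +1.6 kcal/mol brought the electronic barrier to the one with zero-point energy, within a margin of 0.4 kcal/mol, in at least four cases in five. Here: 14.8 kcal/mol plus 1.6 kcal/mol makes 16.4 kcal/mol, against 16.4 kcal/mol computed: 0.0 kcal/mol apart, inside the margin.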